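In `Br[c:5]1[cH:9][cH:1]o[cH:2]1.CO/[CH:8]=[CH:4]/[N+](=O)[O-]>>CO[C@H:8]1[C@@H:2]2O[C@@H:1]([CH:9]=[C:5]2Br)[C@@H:4]1[N+](=O)[O-]`, a bromine atom sits on C5, the ring neighbour of the reacting carbon C2, and a hydrogen sits on C9, the ring neighbour of the reacting carbon C1. The ring oxygen is bonded to both C1 and C2 on each side of the arrow. In the other molecule, a methoxy group sits on C8 and a nitro group on C4, the two carbons of the double bond. The step drawn here, read from left to right, is a Diels-Alder reaction. Two bonds form, C1-C4 and C2-C8, which join the nitro-bearing carbon to C1 and the methoxy-bearing carbon to C2. C4-C8 drops to a single bond. In the ring, C1-C9 and C5-C2 drop to single bonds, and C9-C5 rises to a double bond, which leaves the bromine on an alkene carbon. At the saddle point the reacting atoms form a ring of six atoms, and the arrangement is exo, with the nitro group as the reference group. That saddle point and the minima on both sides were optimised at B3LYP-D3(BJ)/def2-SVP in the gas phase; each other level named here is a single point on those geometries. How high is the barrier, and what energy belongs to the step from end to end? How far do these two numbers differ from one level to another?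

Unless the sentence names something else, read every energy as electronic energy at B3LYP-D3(BJ)/def2-SVP in the gas phase and every barrier as measured from the separated molecules. The geometry's own level yields a barrier of 19.4 kcal/mol at B3LYP-D3(BJ)/def2-SVP in the gas phase, in electronic energy, above the separated molecules. For the step from end to end it has a -7.1 kcal/mol reaction energy at B3LYP-D3(BJ)/def2-SVP in the gas phase, in electronic energy, between the separate, relaxed molecules of the two sides.

The first single point is B3LYP/6-31G(d). Here the calculation arrives at a barrier of 28.3 kcal/mol at B3LYP/6-31G(d)//B3LYP-D3(BJ)/def2-SVP in the gas phase, in electronic energy, above the separated molecules. The step from end to end comes to a -0.4 kcal/mol reaction energy at B3LYP/6-31G(d)//B3LYP-D3(BJ)/def2-SVP in the gas phase, in electronic energy, between the separate, relaxed molecules of the two sides. Set against B3LYP-D3(BJ)/def2-SVP, B3LYP/6-31G(d)//B3LYP-D3(BJ)/def2-SVP raises the barrier, counted from the separated molecules, by 8.9 kcal/mol; both barriers are in electronic energy in the gas phase.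

Next stand PBE0-D3(BJ)/def2-SVP and PBE0-D3(BJ)/def2-TZVP, one functional with two basis sets. The first of this pair has a barrier of 15.9 kcal/mol at PBE0-D3(BJ)/def2-SVP//B3LYP-D3(BJ)/def2-SVP in the gas phase, in electronic energy, above the separated molecules. Its counterpart for the whole step is a -15.4 kcal/mol reaction energy at PBE0-D3(BJ)/def2-SVP//B3LYP-D3(BJ)/def2-SVP in the gas phase, in electronic energy, between the separate, relaxed molecules of the two sides. Set against B3LYP-D3(BJ)/def2-SVP, PBE0-D3(BJ)/def2-SVP//B3LYP-D3(BJ)/def2-SVP lowers the barrier, counted from the separated molecules, by 3.5 kcal/mol; both barriers are in electronic energy in the gas phase. The second of the pair has a barrier of 19.3 kcal/mol at PBE0-D3(BJ)/def2-TZVP//B3LYP-D3(BJ)/def2-SVP in the gas phase, in electronic energy, above the separated molecules. For the whole step it comes to a -11.6 kcal/mol reaction energy at PBE0-D3(BJ)/def2-TZVP//B3LYP-D3(BJ)/def2-SVP in the gas phase, in electronic energy, between the separate, relaxed molecules of the two sides. Set against B3LYP-D3(BJ)/def2-SVP, PBE0-D3(BJ)/def2-TZVP//B3LYP-D3(BJ)/def2-SVP moves the barrier, counted from the separated molecules, by 0.1 kcal/mol: the two values count as about the same; both barriers are in electronic energy in the gas phase.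

Two single points remain. One of them yields a barrier of 23.1 kcal/mol at M06-2X/def2-TZVP//B3LYP-D3(BJ)/def2-SVP in the gas phase, in electronic energy, above the separated molecules, and the whole step stands at a -8.3 kcal/mol reaction energy at M06-2X/def2-TZVP//B3LYP-D3(BJ)/def2-SVP in the gas phase, in electronic energy, between the separate, relaxed molecules of the two sides. Set against B3LYP-D3(BJ)/def2-SVP, M06-2X/def2-TZVP//B3LYP-D3(BJ)/def2-SVP raises the barrier, counted from the separated molecules, by 3.7 kcal/mol; both barriers are in electronic energy in the gas phase. The other yields a barrier of 25.6 kcal/mol at ωB97X-D/def2-TZVP//B3LYP-D3(BJ)/def2-SVP in the gas phase, in electronic energy, above the separated molecules, and the whole step stands at a -8.2 kcal/mol reaction energy at ωB97X-D/def2-TZVP//B3LYP-D3(BJ)/def2-SVP in the gas phase, in electronic energy, between the separate, relaxed molecules of the two sides. Set against B3LYP-D3(BJ)/def2-SVP, ωB97X-D/def2-TZVP//B3LYP-D3(BJ)/def2-SVP raises the barrier, counted from the separated molecules, by 6.2 kcal/mol; both barriers are in electronic energy in the gas phase.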